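Notes to self on the step `C/[N+:3]([O-:9])=[CH:8]/c1ccc(F)cc1.C/[CH:7]=[CH:2]/C=O>>C[N:3]1[O:9][C@H:2](C=O)[C@@H:7](C)[C@H:8]1c1ccc(F)cc1`. Start with what sits where. In `C/[N+:3]([O-:9])=[CH:8]/c1ccc(F)cc1` the carbon C8 carries the fluorophenyl ring and one hydrogen, N3 carries a methyl group and the formal positive charge, and O9 carries the formal negative charge. In `C/[CH:7]=[CH:2]/C=O` the alkene carbon C7 carries a methyl group and C2 carries the aldehyde group. C8-C7 forms and O9-C2 forms, so the five reacting atoms end up as the ring of `C[C@H:7]1[C@@H:8](c2ccc(F)cc2)[N:3](C)[O:9][C@@H:2]1C=O`. C8-N3 drops to a single bond, and C7-C2 drops to a single bond. The transition state is endo, with the enal s-cis.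

Now what one would expect from the structures alone. The forecaster reasoned that the aryl group conjugated with C8 would stabilise the starting nitrone and so push the barrier up slightly. It reasoned that the methyl group on C7 should add some cost where the carbon-carbon bond is made. For the reaction energy, the forecaster argued that trading two pi bonds for two sigma bonds should release energy. It thought that losing the conjugation between aryl group and nitrone would take some of that release back, and that the neighbouring aryl and methyl groups of the product would do likewise.

Convention for everything below: energies are given in electronic energy at ωB97M-V/def2-TZVP//B3LYP-D3(BJ)/def2-SVP in the gas phase, unless something else is named, and a barrier is counted from the separated molecules. In that convention the saddle point stands at a barrier in electronic energy above the separated molecules at ωB97M-V/def2-TZVP//B3LYP-D3(BJ)/def2-SVP in the gas phase that comes to 15.1 kcal/mol. On the height of the saddle point, the blind forecast of 15.0 kcal/mol for the barrier in electronic energy above the separated molecules at ωB97M-V/def2-TZVP//B3LYP-D3(BJ)/def2-SVP in the gas phase lies 0.1 kcal/mol under the calculated value and counts as a hit. The product side gives a reaction energy in electronic energy between the separate, relaxed molecules of the two sides at ωB97M-V/def2-TZVP//B3LYP-D3(BJ)/def2-SVP in the gas phase that comes to -25.1 kcal/mol. The blind forecast of -26.0 kcal/mol for the reaction energy in electronic energy between the separate, relaxed molecules of the two sides at ωB97M-V/def2-TZVP//B3LYP-D3(BJ)/def2-SVP in the gas phase lies 0.9 kcal/mol under the calculated value and counts as a hit.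

The same saddle point can be quoted with other numbers: on the geometries optimised at B3LYP-D3(BJ)/def2-SVP, the saddle point's and those of the minima on both sides, the barrier in electronic energy above the separated molecules in the gas phase comes to 9.1 kcal/mol at B3LYP-D3(BJ)/def2-SVP, 16.6 kcal/mol at B3LYP-D3(BJ)/def2-TZVP, 7.3 kcal/mol at PBE0-D3(BJ)/def2-SVP, 13.8 kcal/mol at PBE0-D3(BJ)/def2-TZVP and 15.1 kcal/mol at ωB97M-V/def2-TZVP. Shifts against the geometry's own level, one by one. In electronic energy in the gas phase, the change from B3LYP-D3(BJ)/def2-SVP to B3LYP-D3(BJ)/def2-TZVP//B3LYP-D3(BJ)/def2-SVP raises the barrier, counted from the separated molecules, by 7.5 kcal/mol. With the other functional, in electronic energy in the gas phase, the change from B3LYP-D3(BJ)/def2-SVP to PBE0-D3(BJ)/def2-SVP//B3LYP-D3(BJ)/def2-SVP lowers the barrier, counted from the separated molecules, by 1.8 kcal/mol. Finally, in electronic energy in the gas phase, the change from B3LYP-D3(BJ)/def2-SVP to PBE0-D3(BJ)/def2-TZVP//B3LYP-D3(BJ)/def2-SVP raises the barrier, counted from the separated molecules, by 4.8 kcal/mol.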